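A: Start with the drawing. In `[N:1]#[C:2][CH2:5][SiH2:3]c1ccccc1` the silicon Si3 carries a phenyl ring and two hydrogens, and it is bonded to the methylene carbon C5. C5 in turn is joined to the cyano group, C2 and N1.

B: And where does the silicon go?

A: It moves from carbon to nitrogen: `c1ccc([SiH2:3][CH2:5][C:2]#[N:1])cc1>>c1ccc([SiH2:3][N:1]=[C:2]=[CH2:5])cc1`. Si3-N1 forms and Si3-C5 breaks. The product is `[CH2:5]=[C:2]=[N:1][SiH2:3]c1ccccc1`, where C5 and C2 are joined by a double bond, as are C2 and N1.

B: What is changed in the other member?

A: Its reactant is `COc1ccccc1[SiH2:3][CH2:5][C:2]#[N:1]`. The 2-methoxyphenyl group replaces the phenyl group on Si3, the atom that holds both changing bonds. The methoxy group sits on the ring carbon next to the one bonded to Si3. Its oxygen is bonded to no reacting atom.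

B: What would one expect from the structures alone?

A: The forecaster pictured silicon bridging C5 and N1 at the transition state. Silicon was expected to take up extra coordination there. The forecaster reasoned that an oxygen lone pair could reach silicon and donate into it. That donation should be worth more at the transition state than in the reactant. The methoxy group should also add electron density to silicon through the ring. A contact already present in the reactant might cancel part of the benefit. The forecaster judged that the coordination effect would dominate. The forecaster concluded that the 2-methoxyphenyl member would have the lower barrier and guessed a value for the gap. Unless something else is named, an energy here is an electronic energy at ωB97M-V/def2-TZVP on geometries from B3LYP-D3(BJ)/def2-SVP in the gas phase, and a barrier is counted from the reactant at its lowest located minimum. The blind forecast that the 2-methoxyphenyl member would have the lower barrier does not hold: the barrier in electronic energy above the reactant at its lowest located minimum at ωB97M-V/def2-TZVP//B3LYP-D3(BJ)/def2-SVP in the gas phase for the phenyl member, 52.0 kcal/mol, is lower than that for the 2-methoxyphenyl member, 56.0 kcal/mol. On the size of the gap, the blind forecast of 2.0 kcal/mol for the gap by which the 2-methoxyphenyl member would lie below the other, both barriers taken in electronic energy above the reactant at its lowest located minimum at ωB97M-V/def2-TZVP//B3LYP-D3(BJ)/def2-SVP in the gas phase, came out 6.0 kcal/mol too large.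

B: Put the two members side by side.

A: In the calculation, the barrier in electronic energy above the reactant at its lowest located minimum at ωB97M-V/def2-TZVP//B3LYP-D3(BJ)/def2-SVP in the gas phase of the phenyl member lies 4.0 kcal/mol below that of the 2-methoxyphenyl member.

B: Does that gap hang on the energy method?

A: With the energies of the geometry method, the barrier in electronic energy above the reactant at its lowest located minimum at B3LYP-D3(BJ)/def2-SVP in the gas phase for the 2-methoxyphenyl member, 59.2 kcal/mol, is higher than that for the phenyl member, 54.8 kcal/mol.

B: Now the transition states. Take the bond forming at silicon.

A: Si3-N1 at the transition state of the phenyl member, 2.19 Å, is shorter than that bond at the transition state of the 2-methoxyphenyl member, 2.26 Å.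

B: And the bond breaking at silicon?

A: Si3-C5 at the transition state of the phenyl member, 2.48 Å, is longer than that bond at the transition state of the 2-methoxyphenyl member, 2.43 Å. By bond order is meant the Wiberg bond order in the IAO basis, at B3LYP-D3(BJ)/def2-SVP.

B: Within each member, which of the two bonds has come further?

A: Si3-C5 is further along than Si3-N1 at the transition state of the phenyl member. Si3-C5 is further along than Si3-N1 at the transition state of the 2-methoxyphenyl member. The two members are about the same in the share of its change in bond order that Si3-N1 has made and the share of its change in bond order that Si3-C5 has made, all at the transition state. Along the path, the transition state is central in both members.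

B: Where does the step end?

A: The reaction energy in electronic energy between the reactant and the product, each at its lowest located minimum at ωB97M-V/def2-TZVP//B3LYP-D3(BJ)/def2-SVP in the gas phase for the 2-methoxyphenyl member, 10.8 kcal/mol, and that for the phenyl member, 10.3 kcal/mol, are about the same.

B: Does the barrier go along with the Si3-N1 distance at the transition state?

A: In this pair the lower barrier in electronic energy above the reactant at its lowest located minimum at ωB97M-V/def2-TZVP//B3LYP-D3(BJ)/def2-SVP in the gas phase goes with the shorter Si3-N1 distance at the transition state.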